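`C/[N:9]=[NH+:6]/[C-:3](C)N.N[C:7]#[CH:2]`

C3-C7 and N9-C2 are the two bonds that have to be made in `C/[N:9]=[NH+:6]/[C-:3](C)N.N[C:7]#[CH:2]>>C[N:9]1[CH:2]=[C:7](N)[C:3](C)(N)[NH:6]1`, and none of the drawn bonds has to break. On the left, C3 carries the formal negative charge, a methyl group and an amino group, and it is bonded to N6. N6 carries the formal positive charge and one hydrogen and stands doubly bonded to N9, the atom with the other methyl group. In the partner, C7 bears an amino group and C2 bears a hydrogen, and a triple bond joins them. On the right, C3 is bonded to C7 and N9 to C2, and C7-C2 is drawn as a double bond and N6-N9 as a single bond. The drawn product is a five-membered ring with both formal charges gone. Two things stay open: how high is the barrier on the way to that ring, and how far does its number differ from level to level?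

Where do the structures come from? The saddle point and the minima on both sides were optimised at B3LYP-D3(BJ)/def2-SVP in the gas phase, and each other level named below is a single point on those geometries.

How high is the barrier at the level of the optimisation? Barriers are counted from the separated molecules; unless something else is named they are given in electronic energy, in the gas phase, at B3LYP-D3(BJ)/def2-SVP. The calculation gives the step a barrier of 6.7 kcal/mol in electronic energy above the separated molecules at B3LYP-D3(BJ)/def2-SVP in the gas phase.

The structures now stay as they are, and the energy alone is taken anew. What does B3LYP/def2-SVP give for this saddle point? The same step comes out with a barrier of 14.1 kcal/mol in electronic energy above the separated molecules at B3LYP/def2-SVP//B3LYP-D3(BJ)/def2-SVP in the gas phase. In electronic energy in the gas phase, the change from B3LYP-D3(BJ)/def2-SVP to B3LYP/def2-SVP//B3LYP-D3(BJ)/def2-SVP raises the barrier, counted from the separated molecules, by 7.4 kcal/mol.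

Next comes a level with another functional and another basis set. What is the barrier at M06-2X/def2-TZVP? Here the step has a barrier of 11.7 kcal/mol in electronic energy above the separated molecules at M06-2X/def2-TZVP//B3LYP-D3(BJ)/def2-SVP in the gas phase. In electronic energy in the gas phase, the change from B3LYP-D3(BJ)/def2-SVP to M06-2X/def2-TZVP//B3LYP-D3(BJ)/def2-SVP raises the barrier, counted from the separated molecules, by 5.0 kcal/mol.

One level remains, again on the same structures. What does ωB97M-V/def2-TZVP give? The step now has a barrier of 11.2 kcal/mol in electronic energy above the separated molecules at ωB97M-V/def2-TZVP//B3LYP-D3(BJ)/def2-SVP in the gas phase. In electronic energy in the gas phase, the change from B3LYP-D3(BJ)/def2-SVP to ωB97M-V/def2-TZVP//B3LYP-D3(BJ)/def2-SVP raises the barrier, counted from the separated molecules, by 4.5 kcal/mol.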